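In `COC[C@@:9](C)([CH2:3][CH:4]=[CH2:5])[CH:1]=[CH2:8]>>COC/[C:9](C)=[CH:1]\[CH2:8][CH2:5][CH:4]=[CH2:3]`, C5-C8 is the bond that has to be made and C3-C9 the bond that has to be broken. The reactant carries four different groups on the quaternary carbon C9: a methyl group, a methoxymethyl group, a vinyl group made up of C1 and C8, and an allyl group made up of C3, C4 and C5. Read along the carbon chain, the atoms run C8, C1, C9, C3, C4, C5, with a double bond at each end and two saturated carbons, C9 and C3, between the double bonds. The step is a Cope rearrangement. The two outer carbons, C5 and C8, are both methylene ends of double bonds, and they are the atoms that join; the bond C3-C9 between the two middle carbons breaks. On the allyl side, C4-C3 rises to a double bond and C5-C4 drops to a single bond. On the vinyl side, C9-C1 rises to a double bond and C1-C8 drops to a single bond. All six changes belong to the same step. The product is an open chain again and an isomer of the reactant: C3 and C4 now form a vinyl group, joined through the two methylene carbons C5 and C8 to C1. C9 is no longer a stereocentre; it bears the methyl and methoxymethyl groups and stands in a trisubstituted double bond with C1, drawn with C8 and the methoxymethyl group on the same side. At the transition state the reacting atoms C9, C1, C8, C5, C4 and C3 form a ring of six atoms, and that ring has the shape of a boat. No structure was relaxed in a solvent: each number there rests on single points at the gas-phase geometries and is set against the gas phase; energies are electronic, at B3LYP-D3(BJ)/def2-SVP, the barrier counted from the minimum at the reactant end of the path; 0.5 kcal/mol or less counts as about the same. The calculation finds a barrier of 38.9 kcal/mol in the gas phase for this rearrangement. With the conductor-like model, acetonitrile lowers the barrier by 0.3 kcal/mol; toluene lowers it by 0.2 kcal/mol: both count as about the same as in the gas phase. With SMD, acetonitrile lowers the barrier by 0.7 kcal/mol; toluene lowers it by 0.5 kcal/mol: the second counts as about the same as in the gas phase. For each solvent the two continuum models, the conductor-like one and SMD, give barriers within 0.5 kcal/mol of each other. The charges are IAO charges. C3, C4 and C5 are the carbons of the allyl group, C1 and C8 those of the vinyl group, and C9 is the quaternary carbon that bears both; at these atoms C5-C8 forms, C3-C9 breaks, C4-C3 rises to a double bond, C9-C1 rises to a double bond, C5-C4 drops to a single bond and C1-C8 drops to a single bond. At the transition state the labelled atoms bear about as much charge, signs aside, as at the reactant end of the path. Of every 100 steps computed alike whose labelled atoms bear about as much charge, signs aside, at the transition state, acetonitrile in the conductor-like model lowers the barrier in 48, leaves it about the same in 35 and raises it in 17: this step is one of the 35 with about the same barrier; in SMD acetonitrile lowers this step's barrier. For steps of this kind the more reliable ωB97M-V/def2-TZVP puts the gas-phase barrier about 7 kcal/mol higher than B3LYP-D3(BJ)/def2-SVP does, which would make it about 46 kcal/mol for this step.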